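Study notes on one step, so I can find it again: `C=C[N:5]=[N+:8]=[N-:2].c1cncc(C[C:1]#[CH:3])c1>>C=C[n:5]1[n:8][n:2][cH:3][c:1]1Cc1cccnc1`. The forecaster judged both molecules electronically modest at first sight. It thought the vinyl group would conjugate only weakly with the azide. It judged the pyridylmethyl group an ordinary alkyl substituent on the alkyne.

As drawn, from left to right, this step is a 1,3-dipolar cycloaddition of an azide to an alkyne. Here partner A is `C=C[N:5]=[N+:8]=[N-:2]`, which bears N2, N5 and N8, and partner B is `[CH:3]#[C:1]Cc1cccnc1`, which bears C1 and C3. Reading the drawing: N5 carries the vinyl group and ends up bonded to C1, which carries the pyridylmethyl group. N2 is the terminal azide nitrogen and ends up bonded to C3, the alkyne carbon with the hydrogen. N8 stays between N5 and N2, so a five-membered ring closes through N5, N8, N2, C3 and C1. Two bonds form, N5-C1 and N2-C3.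

The forecaster concluded that neither partner was strongly activated, and it guessed a barrier typical of an uncatalysed thermal addition. The forecaster expected N5-C1 to be the longer forming bond at the transition state since that bond would bear both substituents. It mistook N2 for the more nucleophilic nitrogen, which in an azide is the substituted nitrogen (here N5), and reasoned from this, with C3 the less encumbered carbon, that N2-C3 should be the shorter one. The step should be strongly exergonic once the triazole ring forms, and the forecaster inferred an early transition state with long forming bonds.

Now the calculation. The saddle point carries a single imaginary frequency of 408i cm-1. Take the substituted end of the new ring: the optimised structure has N5-C1 at 2.25 Å at the transition state, and the forecast of 2.30 Å for N5-C1 is 0.05 Å longer than the calculated value and counts as a hit. Then the terminal atoms: the same geometry shows N2-C3 at 2.10 Å. The forecast of 2.18 Å for N2-C3 is 0.08 Å longer than the calculated value and counts as a hit. For scale, the finished ring has N5-C1 at 1.37 Å at the product end of the path and N2-C3 at 1.36 Å.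

Bond orders come in here, and bond orders are Wiberg bond orders in the IAO basis and charges are IAO charges, at B3LYP-D3(BJ)/def2-SVP. The saddle point shows N5-C1 with a bond order of 0.25 at the transition state and N2-C3 with a bond order of 0.34. In the old framework the same structure has N8-N2 with a bond order of 2.10 and C1-C3 with a bond order of 2.52. How far along is that on the scale from one end of the path to the other? N5-C1 stands at 20% of its change in bond order, and N2-C3 stands at 25% of its change in bond order. On average the two forming bonds stand at 23% of their change in bond order. The blind forecast that the transition state would be early holds: the transition state is early. Along the path the bonds change in one stage.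

One more look at the motion over the saddle point, worth keeping for later. Of the stretching of the two forming bonds in the imaginary mode, N5-C1 makes up 30%, and of the stretching of the two forming bonds in the imaginary mode, N2-C3 makes up 70%. How much charge has crossed between the partners by then? Partner A has taken up 0.06 e of charge at the transition state, and partner B has given up 0.06 e of charge at the transition state.

Energies are the remaining question. The level is ωB97M-V/def2-TZVP//B3LYP-D3(BJ)/def2-SVP in the gas phase, the energies are given in free energy (harmonic, 1 M) and a barrier is counted from the complex of the two partners, unless something else is named. Start with the frontier orbitals of each partner. Partner A has the HOMO of partner A at -6.6 eV at B3LYP-D3(BJ)/def2-SVP and the LUMO of partner A at -1.1 eV at B3LYP-D3(BJ)/def2-SVP. Partner B has the HOMO of partner B at -7.0 eV at B3LYP-D3(BJ)/def2-SVP and the LUMO of partner B at -0.9 eV at B3LYP-D3(BJ)/def2-SVP. Which pairing lies closer? The gap from the HOMO of partner A to the LUMO of partner B at B3LYP-D3(BJ)/def2-SVP, 5.8 eV, and the gap from the HOMO of partner B to the LUMO of partner A at B3LYP-D3(BJ)/def2-SVP, 5.8 eV, are about the same.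

What does reshaping the partners cost? The electronic distortion energy of partner A at B3LYP-D3(BJ)/def2-SVP in the gas phase, 19.3 kcal/mol, is larger than that of partner B, 8.2 kcal/mol. Contact between them brings an electronic interaction energy of -15.5 kcal/mol between the two distorted partners at the transition state at B3LYP-D3(BJ)/def2-SVP in the gas phase. The electronic bookkeeping ends at a 12.0 kcal/mol barrier at B3LYP-D3(BJ)/def2-SVP in the gas phase, in electronic energy, above the separated molecules. Over the whole step, the calculation has a reaction energy of -59.2 kcal/mol at ωB97M-V/def2-TZVP//B3LYP-D3(BJ)/def2-SVP in the gas phase, in free energy (harmonic, 1 M), between the minima at the two ends of the path.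

Last comes the climb in free energy from the complex. The calculation gives a 26.5 kcal/mol barrier at ωB97M-V/def2-TZVP//B3LYP-D3(BJ)/def2-SVP in the gas phase, in free energy (harmonic, 1 M), above the complex of the two partners. The blind forecast of 27.0 kcal/mol for the barrier in free energy (harmonic, 1 M) above the complex of the two partners at ωB97M-V/def2-TZVP//B3LYP-D3(BJ)/def2-SVP in the gas phase lies 0.5 kcal/mol over the calculated value and counts as a hit.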